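Notes to self, one step to keep: `Fc1ccc([N:3]=[N+:7]=[N-:4])cc1.CN(C)[CH:5]=[CH2:2]>>CN(C)[C@@H:5]1[N:3](c2ccc(F)cc2)[N:7]=[N:4][CH2:2]1`.

The forecaster reasoned that the two molecules would be strongly polarised in complementary ways. The step drawn here, read from left to right, is a 1,3-dipolar cycloaddition of an azide to an alkene. Partner A is `[N-:4]=[N+:7]=[N:3]c1ccc(F)cc1`, which bears N3, N4 and N7, and partner B is `[CH2:2]=[CH:5]N(C)C`, which bears C2 and C5.

Reading the drawing first. N3 carries the fluorophenyl ring, with the fluorine para to the azide chain. N7 is the middle nitrogen of that chain and N4 is its open end. In partner B, C5 carries the dimethylamino group and C2 is the methylene end of the double bond. Two bonds form, N3-C5 and N4-C2, and a ring of five atoms closes: N3, N7, N4, C2, C5. C5-C2 drops to a single bond. N3-N7 drops to a single bond as well. In the product the aryl ring is still on N3 and the dimethylamino group is still on C5.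

The forecaster argued from the amine nitrogen next. It reasoned that C2 would hold a large share of that nitrogen's lone pair density. The forecaster concluded that C2 should be the most nucleophilic carbon and N4 the most electrophilic nitrogen. The forecaster expected N4-C2 to be the well-developed bond at the saddle point. N3 and C5 should be the less reactive pair of ends, so N3-C5 should stay clearly longer. The forecaster pictured an early transition state, with one bond partly made and the other far from complete. An aryl azide should react readily with a partner of this kind, so the barrier should sit below that of a plain alkene. The forecaster judged the fluorine to be a weak perturbation. The forecaster reasoned its way to one figure for the barrier, counted in electronic energy above the separated molecules.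

Now the optimised saddle point, one new bond at a time. The new bond at the methylene end comes out with N4-C2 measuring 1.95 Å at the transition state. The forecast of 2.05 Å for N4-C2 came out 0.10 Å too long, which counts as a hit. On the side of the amine carbon the structure has N3-C5 measuring 2.49 Å. The forecast of 2.55 Å for N3-C5 came out 0.06 Å too long, which counts as a hit. For scale, the ring in the product has N4-C2 measuring 1.47 Å at the product end of the path and N3-C5 measuring 1.49 Å.

Next question: how far has each bond come? By bond order is meant the Wiberg bond order in the IAO basis, by charge the IAO charge, at B3LYP-D3(BJ)/def2-SVP. The saddle point carries an N4-C2 bond order of 0.49 at the transition state and an N3-C5 bond order of 0.15. The same structure also has a C5-C2 bond order of 1.39, an N3-N7 bond order of 1.36 and an N4-N7 bond order of 1.97. As for progress, N4-C2 stands at 49% of its change in bond order, and N3-C5 stands at 17% of its change in bond order. The two forming bonds have made 33% of their change in bond order on average, with a synchronicity of 0.51 at the transition state. The blind forecast that the transition state would be early holds: the saddle point is early. The path runs in one stage.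

Charges come next, each atom at the reactant end beside the saddle point. The methylene end starts from -0.43 e on C2 at the reactant end of the path and reaches -0.32 e on C2 at the transition state. The amine carbon starts from -0.03 e on C5 at the reactant end of the path and reaches 0.02 e on C5 at the transition state. The open end of the azide chain carries -0.16 e on N4 at the reactant end of the path and then -0.18 e on N4 at the transition state. The aryl-bearing nitrogen carries -0.26 e on N3 at the reactant end of the path and then -0.29 e on N3 at the transition state.

Energies now. Here the level is PBE0-D3(BJ)/def2-TZVP//B3LYP-D3(BJ)/def2-SVP in the gas phase, energies are told in electronic energy and a barrier is measured from the separated molecules, save where something else is named. Start with the frontier orbitals. Partner A has the HOMO of partner A at -6.4 eV at B3LYP-D3(BJ)/def2-SVP and the LUMO of partner A at -1.2 eV at B3LYP-D3(BJ)/def2-SVP. Partner B has the HOMO of partner B at -5.3 eV at B3LYP-D3(BJ)/def2-SVP and the LUMO of partner B at 1.1 eV at B3LYP-D3(BJ)/def2-SVP. The gap from the HOMO of partner B to the LUMO of partner A at B3LYP-D3(BJ)/def2-SVP, 4.1 eV, is smaller than the gap from the HOMO of partner A to the LUMO of partner B at B3LYP-D3(BJ)/def2-SVP, 7.5 eV.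

What does it cost to bend the two molecules into their saddle-point shapes, and what comes back once they meet? The 25.2 kcal/mol of electronic energy to distort partner A, the 6.5 kcal/mol of electronic energy to distort partner B and the electronic interaction energy of -24.8 kcal/mol between them add up to the barrier of 6.9 kcal/mol in electronic energy above the separated molecules at B3LYP-D3(BJ)/def2-SVP in the gas phase.

Next, the effect of a surrounding continuum. Going from the gas phase to a conductor-like polarizable continuum model of toluene at B3LYP-D3(BJ)/def2-SVP, in electronic energy, moves the barrier, counted from the separated molecules, by 0.5 kcal/mol: the two values count as about the same. Going from the gas phase to the SMD (solvation model based on density) continuum model of toluene at B3LYP-D3(BJ)/def2-SVP, in electronic energy, lowers the barrier, counted from the separated molecules, by 1.9 kcal/mol. Going from the gas phase to a conductor-like polarizable continuum model of acetonitrile at B3LYP-D3(BJ)/def2-SVP, in electronic energy, lowers the barrier, counted from the separated molecules, by 1.1 kcal/mol. Going from the gas phase to the SMD (solvation model based on density) continuum model of acetonitrile at B3LYP-D3(BJ)/def2-SVP, in electronic energy, lowers the barrier, counted from the separated molecules, by 2.8 kcal/mol.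

The whole step, end to end, comes to a -27.4 kcal/mol reaction energy at PBE0-D3(BJ)/def2-TZVP//B3LYP-D3(BJ)/def2-SVP in the gas phase, in electronic energy, between the separate, relaxed molecules of the two sides.

Last, the height itself. One set of structures, the saddle point and the minima on both sides as optimised at B3LYP-D3(BJ)/def2-SVP, gives a barrier in electronic energy above the separated molecules in the gas phase of 6.9 kcal/mol at B3LYP-D3(BJ)/def2-SVP, 10.1 kcal/mol at B3LYP-D3(BJ)/def2-TZVP, 11.9 kcal/mol at M06-2X/6-311+G(d,p), 14.2 kcal/mol at ωB97X-D/def2-TZVP and 9.5 kcal/mol at PBE0-D3(BJ)/def2-TZVP. The blind forecast of 12.0 kcal/mol for the barrier in electronic energy above the separated molecules at PBE0-D3(BJ)/def2-TZVP//B3LYP-D3(BJ)/def2-SVP in the gas phase came out 2.5 kcal/mol too high.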